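What could the forecaster see, and what stayed hidden from it? It had the drawn structures, the list of bonds that change and the question put to it, and it had no number of the calculation. The step as drawn is `CC(C)C[C@@:7]1(C)[CH:5]=[CH:8][CH2:4][S:9]1(=O)=O>>CC(C)C/[C:7](C)=[CH:5]/[CH:8]=[CH2:4].O=[S:9]=O`. The step drawn here, read from left to right, is a cheletropic loss of sulfur dioxide from a 3-sulfolene to a diene.

Start with what anyone can read from the drawing. The left side holds a five-membered ring of S9, C7, C5, C8 and C4, and S9 carries two oxygens. The ring double bond joins C5 and C8. C7 carries a methyl group and an isobutyl group, and C4 is a plain methylene. C7-S9 and C4-S9 break, C7-C5 and C8-C4 rise to double bonds, and C5-C8 drops to a single bond. Sulfur dioxide leaves as a free molecule.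

What has to be known to place this step? Three things: the height of the barrier, the two carbon-sulfur lengths at the transition state, and where that point sits between the two ends of the path.

The forecaster reasoned that the two bonds to sulfur were unequal. It expected C7-S9 to be the weaker bond. It thought that the two alkyl groups on C7 would stabilise the radical or allyl character developing there. On that reasoning C7-S9 should be clearly the longer of the two at the transition state, and C4-S9 should be stretched less. Both distances should stay short of a separated fragment, since the sulfur was expected to keep contact with both carbons until late.

For the height, the forecaster reasoned that a pair of strong carbon-sulfur bonds had to break while diene conjugation paid back only gradually. The quaternary centre at C7 should lower the barrier somewhat compared with an unsubstituted ring. The forecaster thought the release of the gas would make the step favourable and would put the transition state before the midpoint in bond lengths. It reasoned that the uneven stretching of C7-S9 would pull that point toward the middle. It concluded that the transition state would be central.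

Now each of these has to be tested, and energies come first. Unless something else is named, an energy here is an electronic energy with zero-point energy at ωB97M-V/def2-TZVP on geometries from B3LYP-D3(BJ)/def2-SVP in the gas phase, and a barrier is counted from the reactant at its lowest located minimum. What does the whole step cost? The calculation gives a reaction energy in electronic energy with zero-point energy between the separate, relaxed molecules of the two sides at ωB97M-V/def2-TZVP//B3LYP-D3(BJ)/def2-SVP in the gas phase that comes to 11.9 kcal/mol. The guess that the step would be favourable does not hold at this level, which leaves out entropy. And how high is the pass between the two sides? The climb comes out as a 34.0 kcal/mol barrier in electronic energy with zero-point energy above the reactant at its lowest located minimum at ωB97M-V/def2-TZVP//B3LYP-D3(BJ)/def2-SVP in the gas phase. The blind forecast of 30.0 kcal/mol for the barrier in electronic energy with zero-point energy above the reactant at its lowest located minimum at ωB97M-V/def2-TZVP//B3LYP-D3(BJ)/def2-SVP in the gas phase was 4.0 kcal/mol too low.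

How far have the two sulfur bonds stretched at that point? The optimised structures have C7-S9 measuring 1.88 Å at the reactant end of the path and C7-S9 measuring 2.53 Å at the transition state. The forecast of 2.55 Å for C7-S9 was 0.02 Å too long, which counts as a hit. The other sulfur bond shows C4-S9 measuring 1.84 Å at the reactant end of the path and C4-S9 measuring 2.18 Å at the transition state. The forecast of 2.25 Å for C4-S9 was 0.07 Å too long, which counts as a hit.

Lengths alone leave open how much of each bond remains, and that needs a second measure. Bond orders are Wiberg bond orders in the IAO basis and charges are IAO charges, at B3LYP-D3(BJ)/def2-SVP. The bond order of C4-S9 at the transition state, 0.42, is larger than that of C7-S9, 0.24. What of the carbon frame at the same point? It carries a C7-C5 bond order of 1.35 at the transition state, a C8-C4 bond order of 1.32 and a C5-C8 bond order of 1.52. And the sulfur atom itself? The calculation describes S9 with a charge of 1.87 e at the reactant end of the path and S9 with a charge of 1.48 e at the transition state.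

One question remains: where on the path does this structure sit? The path runs in one stage, and the step carries a synchronicity of 0.79 at the transition state. C7-S9 has covered 69% of the way to its product bond order at the transition state, and C4-S9 has covered 45% of the way to its product bond order. The two breaking bonds have made 57% of their change in bond order on average. The blind forecast that the transition state would be central holds: this is a central transition state.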